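How high is the barrier of this step, if one saddle point can be quoted as several different numbers?

Let us start with the drawing: `C1CCN([C:3](=[CH:2]/[CH:8]=[CH2:10])/[CH:7]=[CH:11]\[CH3:9])C1>>C1CCN([C:3](/[CH:2]=[CH:8]\[CH3:10])=[CH:7]/[CH:11]=[CH2:9])C1`. On the left, C9 is a methyl carbon carrying H9, and it is bonded to C11. C10 is a terminal methylene carbon at the end of the other arm, bonded to C8. A pyrrolidine ring sits through its nitrogen on C3, the carbon between the two arms. The H9-C9 bond breaks and the H9-C10 bond forms. C9-C11, C7-C3 and C2-C8 each rise to a double bond, while C11-C7, C3-C2 and C8-C10 each drop to a single bond. The step drawn here, read from left to right, is a [1,7]-sigmatropic hydrogen shift.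

The forecaster reasoned that the hydrogen would have to cross the triene antarafacially. It pictured a helical, partly folded chain at the saddle point. It thought that the nitrogen lone pair should stabilise that delocalised arrangement to a modest degree. The forecaster assumed that folding the extended reactant into the coiled form would add to the barrier. The forecaster judged that the usual cost of such a transfer would supply the rest. The forecaster reasoned that the product would be the same molecule with its two arms exchanged, and it expected the shift to be essentially degenerate.

Now for the height itself. Energies are given in electronic energy at ωB97M-V/def2-TZVP//B3LYP-D3(BJ)/def2-SVP in the gas phase, unless something else is named, and a barrier is counted from the reactant at its lowest located minimum. The calculation finds a 28.6 kcal/mol barrier in electronic energy above the reactant at its lowest located minimum at ωB97M-V/def2-TZVP//B3LYP-D3(BJ)/def2-SVP in the gas phase. The blind forecast of 25.0 kcal/mol for the barrier in electronic energy above the reactant at its lowest located minimum at ωB97M-V/def2-TZVP//B3LYP-D3(BJ)/def2-SVP in the gas phase lies 3.6 kcal/mol under the calculated value.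

That is the bare electronic energy. Zero-point energy is the vibrational energy that a molecule keeps even at absolute zero. With that term included, the saddle point comes out at a 26.4 kcal/mol barrier in electronic energy with zero-point energy above the reactant at its lowest located minimum at ωB97M-V/def2-TZVP//B3LYP-D3(BJ)/def2-SVP in the gas phase. Enthalpy comes next, with a 25.4 kcal/mol barrier in enthalpy above the reactant at its lowest located minimum at ωB97M-V/def2-TZVP//B3LYP-D3(BJ)/def2-SVP in the gas phase. Free energy brings a 28.3 kcal/mol barrier in free energy (harmonic, 1 atm) above the reactant at its lowest located minimum at ωB97M-V/def2-TZVP//B3LYP-D3(BJ)/def2-SVP in the gas phase. Treating the low modes differently brings a 28.0 kcal/mol barrier in free energy (low modes after Grimme, 1 atm) above the reactant at its lowest located minimum at ωB97M-V/def2-TZVP//B3LYP-D3(BJ)/def2-SVP in the gas phase. The standard state is the last choice of this kind, and it gives a 28.0 kcal/mol barrier in free energy (low modes after Grimme, 1 M) above the reactant at its lowest located minimum at ωB97M-V/def2-TZVP//B3LYP-D3(BJ)/def2-SVP in the gas phase.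

Now keep the geometries and change the method. With the saddle point and the minima on both sides kept as optimised at B3LYP-D3(BJ)/def2-SVP, the barrier in electronic energy above the reactant at its lowest located minimum in the gas phase comes to 21.3 kcal/mol at B3LYP-D3(BJ)/def2-SVP, 23.7 kcal/mol at B3LYP/6-31G(d), 19.8 kcal/mol at PBE0-D3(BJ)/def2-SVP, 26.6 kcal/mol at ωB97X-D/def2-TZVP and 28.6 kcal/mol at ωB97M-V/def2-TZVP.

A continuum solvent model comes last. Going from the gas phase to the SMD (solvation model based on density) continuum model of acetonitrile at B3LYP-D3(BJ)/def2-SVP, in electronic energy, moves the barrier, counted from the reactant at its lowest located minimum, by 0.7 kcal/mol, which counts as about the same.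

Where does the step lead? The step closes with a reaction energy in electronic energy between the minima at the two ends of the path at ωB97M-V/def2-TZVP//B3LYP-D3(BJ)/def2-SVP in the gas phase that comes to 0.0 kcal/mol. The blind forecast of 0.0 kcal/mol for the reaction energy in electronic energy between the separate, relaxed molecules of the two sides at ωB97M-V/def2-TZVP//B3LYP-D3(BJ)/def2-SVP in the gas phase is exactly the calculated value and counts as a hit.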